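`C1CC([C:8]([S:9][CH2:6][CH:3]=[CH2:7])=[CH2:2])C1`

A: Two bonds carry this step: C2-C7 forms and S9-C6 breaks. The labelled reaction is `C1CC([C:8]([S:9][CH2:6][CH:3]=[CH2:7])=[CH2:2])C1>>C1CC([C:8](=[S:9])[CH2:2][CH2:7][CH:3]=[CH2:6])C1`.

B: Read me the connectivity in the reactant `C1CC([C:8]([S:9][CH2:6][CH:3]=[CH2:7])=[CH2:2])C1`.

A: S9 is bonded to C8 and to the methylene C6. C8 bears the cyclobutyl group and a double bond to the terminal methylene C2. On the allyl side, C6 is joined to C3, and C3 is doubly bonded to the terminal C7.

B: So the two open ends are C2 and C7. What happens to the bonds in between?

A: C8-S9 rises to a double bond and C6-C3 rises to a double bond. C2-C8 drops to a single bond and C3-C7 drops to a single bond. The product `C1CC([C:8](=[S:9])[CH2:2][CH2:7][CH:3]=[CH2:6])C1` has a thiocarbonyl group at C8 and a terminal alkene at C3 and C6.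

B: And the shape of the saddle point?

A: The reacting atoms form a ring of six atoms, a chair. The geometry was found at B3LYP-D3(BJ)/def2-SVP, in the gas phase.

B: How high is the barrier, and what is the reaction energy? State the convention.

A: Here it is: barriers are counted from the reactant at its lowest located minimum; unless something else is named they are given in electronic energy, in the gas phase, at B3LYP-D3(BJ)/def2-SVP. At the geometry's own level the step has a barrier of 18.1 kcal/mol in electronic energy above the reactant at its lowest located minimum at B3LYP-D3(BJ)/def2-SVP in the gas phase. Across the step the calculation finds a -7.0 kcal/mol reaction energy in electronic energy between the separate, relaxed molecules of the two sides at B3LYP-D3(BJ)/def2-SVP in the gas phase.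

B: What do single points at the other levels give for the same step?

A: One of them yields a barrier of 19.8 kcal/mol in electronic energy above the reactant at its lowest located minimum at B3LYP/6-31G(d)//B3LYP-D3(BJ)/def2-SVP in the gas phase. As for the shift, set against B3LYP-D3(BJ)/def2-SVP, B3LYP/6-31G(d)//B3LYP-D3(BJ)/def2-SVP raises the barrier, counted from the reactant at its lowest located minimum, by 1.7 kcal/mol, both in electronic energy in the gas phase. Its companion number is a -7.0 kcal/mol reaction energy in electronic energy between the separate, relaxed molecules of the two sides at B3LYP/6-31G(d)//B3LYP-D3(BJ)/def2-SVP in the gas phase.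

B: And the remaining level?

A: There the step shows a barrier of 25.9 kcal/mol in electronic energy above the reactant at its lowest located minimum at ωB97X-D/def2-TZVP//B3LYP-D3(BJ)/def2-SVP in the gas phase. With it comes a -5.2 kcal/mol reaction energy in electronic energy between the separate, relaxed molecules of the two sides at ωB97X-D/def2-TZVP//B3LYP-D3(BJ)/def2-SVP in the gas phase.

B: How does that barrier stand against the geometry's own level?

A: Set against B3LYP-D3(BJ)/def2-SVP, ωB97X-D/def2-TZVP//B3LYP-D3(BJ)/def2-SVP raises the barrier, counted from the reactant at its lowest located minimum, by 7.8 kcal/mol, both in electronic energy in the gas phase.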